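`COC(=O)[C:6]#[N+:9][O-:8].CC(=O)[N:1]=[C:7]=O`

Two bonds have to form, C6-C7 and O8-N1, and nothing has to break outright: `COC(=O)[C:6]#[N+:9][O-:8].CC(=O)[N:1]=[C:7]=O>>COC(=O)[c:6]1[n:9][o:8][n:1](C(C)=O)[c:7]1=O`. The step drawn here, read from left to right, is a 1,3-dipolar cycloaddition of a nitrile oxide to an isocyanate. This way round at the carbon-nitrogen double bond is one of several ways in which these two partners could add: at either double bond of the isocyanate group, and either way round at each; calculation alone does not settle which way such partners take in an experiment. Partner A is `COC(=O)[C:6]#[N+:9][O-:8]`, which bears C6, O8 and N9, and partner B is `CC(=O)[N:1]=[C:7]=O`, which bears N1 and C7.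

Reading the drawing, for later me. In partner A, C6 carries the ester group and is triple-bonded to N9, and N9 is bonded to O8; N9 has the formal plus charge and O8 the formal minus charge. In partner B, N1 carries the acetyl group and is double-bonded to C7, and C7 also has its own doubly bonded oxygen. So C6 has to find C7, and O8 has to find N1. The drawn product has a ring of five atoms: C6, N9, O8, N1, C7. The ester group stays on C6, the acetyl group stays on N1, and the oxygen on C7 ends up as a carbonyl group on the ring.

Open points. Do the two new bonds grow in step, or does one run ahead? Which partner hands charge to the other? What does it cost to bend each partner into shape? How high is the climb, and where does the step end?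

Start at the saddle point, where the reacting atoms form a ring of five. The optimised structure there, with a single imaginary frequency of 406i cm-1, has C6-C7 at 1.74 Å and O8-N1 at 2.25 Å at the transition state. For scale, the product structure has C6-C7 measuring 1.49 Å at the product end of the path and O8-N1 measuring 1.40 Å.

Bond orders are Wiberg bond orders in the IAO basis and charges are IAO charges, at B3LYP-D3(BJ)/def2-SVP. Which of the two new bonds has come further? The saddle point carries a bond order of 0.62 for C6-C7 at the transition state and a bond order of 0.22 for O8-N1. In terms of progress, C6-C7 stands at 62% of its change in bond order, and O8-N1 stands at 23% of its change in bond order. The two forming bonds have made 43% of their change in bond order on average, and this is a central transition state. Along the path C6-C7 changes before O8-N1, and the path has a single stage.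

Next, the flow of charge between the partners. Partner A has given up 0.17 e of charge at the transition state, and partner B has taken up 0.17 e of charge at the transition state. O8 carries the formal minus charge in the drawing. In the calculation it has a charge of -0.32 e on O8 at the reactant end of the path and then a charge of -0.14 e on O8 at the transition state.

Now the energies. Unless something else is named, barriers are counted from the separated molecules and given in electronic energy, in the gas phase, at ωB97X-D/def2-TZVP//B3LYP-D3(BJ)/def2-SVP. Bending comes next, and both partners pay for it: the electronic distortion energy of partner A at B3LYP-D3(BJ)/def2-SVP in the gas phase, 28.4 kcal/mol, is smaller than that of partner B, 31.0 kcal/mol. Once bent, the two partners meet with an electronic interaction energy of -26.7 kcal/mol between the two distorted partners at the transition state at B3LYP-D3(BJ)/def2-SVP in the gas phase. For the climb itself, the calculation gives a 42.8 kcal/mol barrier above the separated molecules, in electronic energy at ωB97X-D/def2-TZVP//B3LYP-D3(BJ)/def2-SVP in the gas phase. A continuum medium is the next thing to check. At B3LYP-D3(BJ)/def2-SVP, in electronic energy, the SMD (solvation model based on density) continuum model of acetonitrile in place of the gas phase lowers the barrier, counted from the separated molecules, by 1.2 kcal/mol. The step ends with a -3.4 kcal/mol reaction energy between the separate, relaxed molecules of the two sides, in electronic energy at ωB97X-D/def2-TZVP//B3LYP-D3(BJ)/def2-SVP in the gas phase.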